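On the drawing of the cyclopentyl member, `C1CCC([C:6]([CH:5]=[C:3]=[O:1])=[O:4])C1.C[C:8]#[CH:10]>>C[c:8]1[c:3](=[O:1])[cH:5][c:6](C2CCCC2)[o:4][cH:10]1`, the ring sits on C6, right next to O4 and C5. The other member, `[O:1]=[C:3]=[CH:5][C:6](=[O:4])c1c(F)c(F)c(F)c(F)c1F`, has a pentafluorophenyl group on that same carbon, and the alkyne `[CH:10]#[C:8]C` is the same for both. Two bonds form: O4-C10 and C3-C8. C6 is in neither of them. It stands next to O4, the carbonyl oxygen, and C3 is the ketene carbon at the other end of the chain through C5.

The forecaster reasoned that the five fluorines would pull electron density out of the carbonyl. The whole chain from O4 to C3 should then become more electron poor, and C3 should become more electrophilic. The cyclopentyl group was thought to release a little electron density. The forecaster concluded that the pentafluorophenyl member would have the lower barrier, and it guessed a size for the gap.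

The level is ωB97M-V/def2-TZVP//B3LYP-D3(BJ)/def2-SVP in the gas phase and the energies are given in electronic energy, unless something else is named; a barrier is counted from the separated molecules. On the ordering of the two members, the blind forecast that the pentafluorophenyl member would have the lower barrier holds: the barrier in electronic energy above the separated molecules at ωB97M-V/def2-TZVP//B3LYP-D3(BJ)/def2-SVP in the gas phase for the pentafluorophenyl member, 23.4 kcal/mol, is lower than that for the cyclopentyl member, 25.8 kcal/mol. The blind forecast of 2.0 kcal/mol for the gap by which the pentafluorophenyl member would lie below the other, both barriers taken in electronic energy above the separated molecules at ωB97M-V/def2-TZVP//B3LYP-D3(BJ)/def2-SVP in the gas phase, came out 0.4 kcal/mol too small, which counts as a hit. With the group on C6 changed, the barrier in electronic energy above the separated molecules at ωB97M-V/def2-TZVP//B3LYP-D3(BJ)/def2-SVP in the gas phase of the pentafluorophenyl member lies 2.4 kcal/mol below that of the cyclopentyl member.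

Now to the transition states. The bond orders are of Wiberg's kind, in the IAO basis and the charges are IAO charges, at B3LYP-D3(BJ)/def2-SVP. The group stands next to O4. The bond to ask about next is O4-C10, and then C3-C8. For these two new bonds and the four atoms at their ends, the two members are about the same in the share of its change in bond order that O4-C10 has made, the share of its change in bond order that C3-C8 has made, the charge on O4, the charge on C3, the charge on C10 and the charge on C8, all at the transition state. At the transition state of the pentafluorophenyl member, C3-C8 is further along than O4-C10. On the position along the path, the transition state is early in both members.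

Each product keeps its group on C6, with O4 now joined to C10 and C3 joined to C8. At the end of the step stand `Cc1coc(C2CCCC2)cc1=O` and `Cc1coc(-c2c(F)c(F)c(F)c(F)c2F)cc1=O`, and the reaction energy in electronic energy between the separate, relaxed molecules of the two sides at ωB97M-V/def2-TZVP//B3LYP-D3(BJ)/def2-SVP in the gas phase for the cyclopentyl member, -56.3 kcal/mol, and that for the pentafluorophenyl member, -56.4 kcal/mol, are about the same. Beside the barriers above stands a second pair, and the barrier in electronic energy above the separated molecules at B3LYP-D3(BJ)/def2-SVP in the gas phase for the pentafluorophenyl member, 15.6 kcal/mol, is lower than that for the cyclopentyl member, 18.1 kcal/mol.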